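Bonds in play in `COC(=O)[C:5]1=[C:7](Oc2ccccc2)[CH2:2][S:6](=O)(=O)[CH2:3]1>>COC(=O)[C:5]([C:7](Oc1ccccc1)=[CH2:2])=[CH2:3].O=[S:6]=O`: C2-S6 breaks, C3-S6 breaks, C2-C7 rises to a double bond, C5-C3 rises to a double bond, and C7-C5 drops to a single bond. S6 leaves with its two oxygens, and the carbons stay as a chain of four: C2, C7, C5, C3. C5 carries the ester group and C7 carries the phenoxy group. The reactant ring has five atoms, four carbons and one sulfur.

The step drawn here, read from left to right, is a cheletropic loss of sulfur dioxide from a 3-sulfolene to a diene.

One saddle point, several correct numbers, so these notes have to keep them apart. How high is the saddle point above the reactant? Which kind of energy does somebody mean when they say "the barrier"? Which way does each correction push it, and by how much? And from which point is it counted?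

Convention for these notes: energies are given in electronic energy at ωB97M-V/def2-TZVP//B3LYP-D3(BJ)/def2-SVP in the gas phase, unless something else is named, and a barrier is counted from the reactant at its lowest located minimum.

Bare electronic energy is the bottom rung, and the saddle point has a 33.5 kcal/mol barrier in electronic energy above the reactant at its lowest located minimum at ωB97M-V/def2-TZVP//B3LYP-D3(BJ)/def2-SVP in the gas phase. Take the zero-point term next, and the calculation has a 31.6 kcal/mol barrier in electronic energy with zero-point energy above the reactant at its lowest located minimum at ωB97M-V/def2-TZVP//B3LYP-D3(BJ)/def2-SVP in the gas phase. As a shift, going from electronic energy to electronic energy with zero-point energy at B3LYP-D3(BJ)/def2-SVP in the gas phase lowers the barrier, counted from the reactant at its lowest located minimum, by 1.9 kcal/mol.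

Enthalpy is the next rung, with a 31.8 kcal/mol barrier in enthalpy above the reactant at its lowest located minimum at ωB97M-V/def2-TZVP//B3LYP-D3(BJ)/def2-SVP in the gas phase. As a shift, going from electronic energy to enthalpy at B3LYP-D3(BJ)/def2-SVP in the gas phase lowers the barrier, counted from the reactant at its lowest located minimum, by 1.7 kcal/mol.

Free energy comes next, and the saddle point carries a 31.8 kcal/mol barrier in free energy (harmonic, 1 atm) above the reactant at its lowest located minimum at ωB97M-V/def2-TZVP//B3LYP-D3(BJ)/def2-SVP in the gas phase. In shift form, going from electronic energy to free energy (harmonic, 1 atm) at B3LYP-D3(BJ)/def2-SVP in the gas phase lowers the barrier, counted from the reactant at its lowest located minimum, by 1.7 kcal/mol.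

Then the low modes get their own treatment, which brings a 31.4 kcal/mol barrier in free energy (low modes after Grimme, 1 atm) above the reactant at its lowest located minimum at ωB97M-V/def2-TZVP//B3LYP-D3(BJ)/def2-SVP in the gas phase. In shift form again, going from electronic energy to free energy (low modes after Grimme, 1 atm) at B3LYP-D3(BJ)/def2-SVP in the gas phase lowers the barrier, counted from the reactant at its lowest located minimum, by 2.1 kcal/mol.

The standard state of a free energy for dissolved species is the reference concentration at which each species is counted. With that reference changed, the harmonic treatment has a 31.8 kcal/mol barrier in free energy (harmonic, 1 M) above the reactant at its lowest located minimum at ωB97M-V/def2-TZVP//B3LYP-D3(BJ)/def2-SVP in the gas phase. The low-mode treatment has a 31.4 kcal/mol barrier in free energy (low modes after Grimme, 1 M) above the reactant at its lowest located minimum at ωB97M-V/def2-TZVP//B3LYP-D3(BJ)/def2-SVP in the gas phase.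

Now the starting point of the count. The left side of the drawn step holds one molecule. The path has an end of its own on that side, and the calculation places there a 33.5 kcal/mol barrier in electronic energy above the minimum at the reactant end of the path at ωB97M-V/def2-TZVP//B3LYP-D3(BJ)/def2-SVP in the gas phase.

Where does the step lead? The path carries a 1.8 kcal/mol reaction energy in electronic energy between the minima at the two ends of the path at B3LYP-D3(BJ)/def2-SVP in the gas phase. It also carries a 14.1 kcal/mol reaction energy in electronic energy between the minima at the two ends of the path at ωB97M-V/def2-TZVP//B3LYP-D3(BJ)/def2-SVP in the gas phase.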